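The forecaster thought at once of the two ester groups in `COC(=O)[N:4]=[N+:1]=[N-:7].COC(=O)[CH:8]=[CH2:5]>>COC(=O)[N:4]1[N:1]=[N:7][C@@H:8](C(=O)OC)[CH2:5]1`. The step drawn here, read from left to right, is a 1,3-dipolar cycloaddition of an azide to an alkene. Partner A is `COC(=O)[N:4]=[N+:1]=[N-:7]`, which bears N1, N4 and N7, and partner B is `[CH2:5]=[CH:8]C(=O)OC`, which bears C5 and C8. One ester group sits on N4 of the azide and the other on C8 of the alkene, while C5 is the plain methylene end. Two bonds form, N4-C5 and N7-C8, and a five-membered ring closes.

The forecaster reasoned that both ester groups would drain electron density from their partners. To the forecaster, two electron-poor partners were an awkward pairing that should push the barrier up. It also reasoned that the acyl group should make the azide easier to bend, and that this would partly compensate. A forecast of the barrier would have to weigh those two effects against each other. The forecaster expected a distance for each new bond at the transition state, with N4-C5 the shorter of the two. It reasoned that N4-C5 should close at the open methylene end, and that N7-C8 should be held back at the carbon bearing the ester. The forecaster concluded that both distances would stay outside bonding range and that the transition state would be central.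

Now the structure itself. The calculation locates a saddle point with a single imaginary frequency of 352i cm-1, and along the path the bonds change in one stage. The new bond at the methylene end comes out with an N4-C5 distance of 2.06 Å at the transition state. The forecast of 2.15 Å for N4-C5 turned out 0.09 Å too long, which counts as a hit. At the ester-bearing carbon, the optimised structure has an N7-C8 distance of 2.25 Å. The forecast of 2.35 Å for N7-C8 turned out 0.10 Å too long, which counts as a hit.

Next comes the price of reaching that geometry. Energies are given in electronic energy at M06-2X/def2-TZVP//B3LYP-D3(BJ)/def2-SVP in the gas phase and a barrier is counted from the separated molecules, unless something else is named. Split by partner, the 20.5 kcal/mol of electronic energy to distort partner A, the 5.4 kcal/mol of electronic energy to distort partner B and the electronic interaction energy of -14.9 kcal/mol between them add up to the barrier of 11.0 kcal/mol in electronic energy above the separated molecules at B3LYP-D3(BJ)/def2-SVP in the gas phase. On the orbital side, the gap from the HOMO of partner B to the LUMO of partner A at B3LYP-D3(BJ)/def2-SVP, 6.2 eV, is smaller than the gap from the HOMO of partner A to the LUMO of partner B at B3LYP-D3(BJ)/def2-SVP, 6.7 eV. For the climb of this step, the calculation comes to a 20.1 kcal/mol barrier above the separated molecules, in electronic energy at M06-2X/def2-TZVP//B3LYP-D3(BJ)/def2-SVP in the gas phase. The blind forecast of 18.0 kcal/mol for the barrier in electronic energy above the separated molecules at M06-2X/def2-TZVP//B3LYP-D3(BJ)/def2-SVP in the gas phase turned out 2.1 kcal/mol too low. Over the whole step, the calculation has a reaction energy that comes to -25.6 kcal/mol between the separate, relaxed molecules of the two sides, in electronic energy at M06-2X/def2-TZVP//B3LYP-D3(BJ)/def2-SVP in the gas phase. The finished ring has an N4-C5 distance of 1.47 Å at the product end of the path and an N7-C8 distance of 1.50 Å.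

How far along the path does the saddle point sit? Bond orders are Wiberg bond orders in the IAO basis and charges are IAO charges, at B3LYP-D3(BJ)/def2-SVP. The two new bonds stand at an N4-C5 bond order of 0.36 at the transition state and an N7-C8 bond order of 0.31. The azide chain keeps an N4-N1 bond order of 1.36 and an N1-N7 bond order of 2.19. Between the alkene carbons the structure has a C5-C8 bond order of 1.51. The nitrogen that takes the methylene end carries -0.30 e on N4 at the reactant end of the path and -0.20 e on N4 at the transition state. N4-C5 has made 38% of its change in bond order, and N7-C8 has made 32% of its change in bond order. The two forming bonds have made 35% of their change in bond order on average. The blind forecast that the transition state would be central does not hold: the transition state is early.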